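`FC(F)C[C:2]1([Cl:4])[N:5]=[N:6]1>>FC(F)C[C:2][Cl:4].[N:5]#[N:6]`

`FC(F)(F)OC[C:2]1([Cl:4])[N:5]=[N:6]1>>FC(F)(F)OC[C:2][Cl:4].[N:5]#[N:6]`

One class holds both reactions shown: taken from left to right as drawn, either one is a loss of dinitrogen from a diazirine to a carbene.

The single change between the two structures is one group: the difluoromethyl member carries a difluoromethyl group where the trifluoromethoxy member carries a trifluoromethoxy group. On the left-hand side of each reaction stands one molecule, a three-membered diazirine ring whose carbon bears a chlorine atom and a methylene carbon. The ring carbon is C2, the chlorine atom is Cl4, and the ring nitrogens are N5 and N6. The right-hand side of each reaction holds two separate molecules. One is dinitrogen, made up of N5 and N6. The other is the carbene, in which C2 has two neighbours, Cl4 and the methylene carbon. In both members the bonds C2-N5 and C2-N6 break, which opens the ring, and N5-N6, a double bond on the left, is a triple bond on the right. The changed group is bonded to the methylene carbon on both sides of each reaction. That methylene carbon is bonded to C2, so the group stands further off, one atom removed from C2, and on the right-hand side it belongs to the carbene.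

Neither the kind of energy nor the level changes: each number is an electronic reaction energy at B3LYP-D3(BJ)/def2-SVP; two reaction energies within 1.0 kcal/mol of each other are too close to call; otherwise the more negative one is named as the lower; the structures of reactants and products were optimised once, in the gas phase, and both media use them; either member's reaction energy is a difference between the separate, relaxed molecules of the two sides: right-hand side less left-hand side.

For the reaction energy in the gas phase the calculation returns 16.0 kcal/mol for the difluoromethyl member and 11.7 kcal/mol for the trifluoromethoxy member, so that the trifluoromethoxy member lies 4.3 kcal/mol lower.

The reaction energies in a conductor-like polarizable continuum model of toluene are 14.9 kcal/mol (the difluoromethyl member) and 10.5 kcal/mol (the trifluoromethoxy member): the trifluoromethoxy member is lower in reaction energy by 4.4 kcal/mol.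

Subtracting the difluoromethyl member's reaction energy from the trifluoromethoxy member's gives the energy of a formal exchange: the trifluoromethoxy member's reaction forwards, the difluoromethyl member's backwards.

From the gas phase to the conductor-like model of toluene, -1.1 kcal/mol is the shift of the difluoromethyl member's reaction energy and -1.2 kcal/mol that of the trifluoromethoxy member's; that takes the difference from -4.3 kcal/mol to -4.4 kcal/mol: a change of 0.1 kcal/mol.

Within the class (75 counted pairs from 57 reactions), the median shift of a reaction energy is 0.9 kcal/mol in size, the median change of a difference 0.1 kcal/mol; eight in ten differences change by 0.3 kcal/mol or less; a lower member is named in the gas phase in 55 pairs; in the conductor-like model of toluene that member stays lower in 54, gives way in none, and the call is too close in 1; that count includes this pair.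

If the pair is a new one of this class, carry the difference in the gas phase over unchanged; eight times out of ten the difference in the conductor-like model of toluene lies within 0.3 kcal/mol of that; of the 55 ranked pairs the ranking survives in 54; single reaction energies are shifted at least twice as much, 0.9 kcal/mol against 0.1 kcal/mol in the median; what is measured is the change of medium, not the error of the continuum model.

Held against that rule, this pair's difference changes by 0.1 kcal/mol, within the rule's 0.3 kcal/mol; and the trifluoromethoxy member keeps the lower reaction energy from the gas phase to the conductor-like model of toluene.

How often such an estimate holds was counted on some computed cases of the class; for further cases it may hold less often.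

With the geometries unchanged, a better level, ωB97M-V/def2-TZVP, gives gas-phase reaction energies of +9.5 kcal/mol for the difluoromethyl member and +5.5 kcal/mol for the trifluoromethoxy member.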